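Bonds to make and break in `C[C:6](=[CH2:7])[CH-:4][N+:3](c1cccc([N+](=O)[O-])c1)=[CH2:5]>>C[C:6]1=[CH:4][N:3](c2cccc([N+](=O)[O-])c2)[CH2:5][CH2:7]1`: C5-C7 forms between the two methylene ends, N3-C5 drops to a single bond, C6-C7 drops to a single bond, C4-C6 rises to a double bond, and no link between two atoms is cut outright. The starting material is an open chain with two formal charges on neighbouring atoms: N3 carries a plus charge and C4 a minus charge. The chain runs C5, N3, C4, C6, C7. N3 holds three carbons: the methylene carbon C5 through a double bond, C4 through a single bond, and an aromatic ring. That ring is a meta-nitrophenyl group, with the nitro group meta to the ring carbon bonded to N3. C4 has one hydrogen and is joined to C6. C6 carries a methyl group and stands in a double bond to C7, the second methylene end. The product is a neutral five-membered ring with one nitrogen and one carbon-carbon double bond in it. There, C5 and C7 are ring methylene groups joined to each other, N3 is a neutral amine nitrogen, and C4 is a ring carbon with one hydrogen and no charge.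

Of this reaction's class 49 reactions are computed by us and summarised on a card (the numbers of one class's reactions, counted together); each is, as drawn, a 1,5-electrocyclisation of a C-vinyl azomethine ylide; they all start from an N-methyl azomethine ylide with a CH2 end and a 1-substituted vinyl group on its other carbon, or an azomethine ylide with a CH2 end and a prop-1-en-2-yl group on its other carbon and a carbon group on nitrogen. A barrier counts from the minimum at the reactant end of the path; all energies are electronic, at ωB97M-V/def2-TZVP//B3LYP-D3(BJ)/def2-SVP in the gas phase. The card's median barrier is 8.8 kcal/mol, and eight of ten of its barriers lie between 7.5 kcal/mol and 10.5 kcal/mol. Estimating each member by the median of all the others gives a mean absolute error of 1.0 kcal/mol, and 88% of the members come out within two kcal/mol. Made without this reaction, the estimate is 8.8 kcal/mol. This reaction's barrier from the calculation itself is 7.8 kcal/mol. This barrier lies inside the span in which eight of ten of the card's barriers lie. At 1.0 kcal/mol too high, the estimate's miss is about as large as the card's mean error of 1.0 kcal/mol. At the saddle point, in eight of ten of the card's reactions C5-C7 measures between 2.43 Å and 2.54 Å; the card's estimate is 2.50 Å, the calculated length 2.54 Å.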